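`C[Si](C)(C)C[C:5]1=[CH:3][C@H:4](C)[O:7]1>>C[Si](C)(C)C[C:5](/[CH:3]=[CH:4]/C)=[O:7]`

`CC(=O)O[C:5]1=[CH:3][C@H:4](C)[O:7]1>>CC(=O)O[C:5](/[CH:3]=[CH:4]/C)=[O:7]`

Read from left to right, both reactions drawn here are of one class: each is a four-electron ring opening of a 2H-oxete.

Both the (trimethylsilyl)methyl member and the acetoxy member start from the same small ring: four members, three carbons and one oxygen, with a double bond inside it. Going round the ring, O7 joins C4 and C5, C5 is double-bonded to C3, and C3 is bonded to C4. C4 is the stereocentre and carries a methyl group and a hydrogen; C3 carries a hydrogen. As a synthetic chemist, I read the same change at the ring in both reactions. O7-C4 breaks, and no new bond forms between atoms that were apart. In the same step, O7-C5 rises to a double bond, C3-C4 rises to a double bond, and C5-C3 drops to a single bond. The one group changed from one member to the other sits on C5, the carbon next to the breaking bond through O7. The (trimethylsilyl)methyl member has a methylene carrying the silicon there; the acetoxy member has the oxygen of an acetate there. Each product is an open chain with a trans C3-C4 double bond beside a carbonyl at C5. The (trimethylsilyl)methyl member gives a ketone, and the acetoxy member gives a mixed anhydride.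

Each structure is the one optimised at B3LYP-D3(BJ)/def2-SVP, whatever the level of its energy; every barrier below is an electronic energy in the gas phase; a barrier means, for both members, the height above the reactant at its lowest located minimum; at 1.0 kcal/mol or less a gap counts as too close to call.

The (trimethylsilyl)methyl member comes to a barrier of 22.3 kcal/mol at B3LYP-D3(BJ)/def2-SVP, the acetoxy member to one of 19.2 kcal/mol; between the two lies a gap of 3.1 kcal/mol, the acetoxy member being the lower.

For the (trimethylsilyl)methyl member the barrier at B3LYP-D3(BJ)/def2-TZVP is 20.6 kcal/mol, for the acetoxy member it is 17.3 kcal/mol: the two lie 3.3 kcal/mol apart, and the acetoxy member has the lower barrier.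

Between B3LYP-D3(BJ)/def2-SVP and B3LYP-D3(BJ)/def2-TZVP the two barriers move by -1.7 kcal/mol (the (trimethylsilyl)methyl member) and -1.9 kcal/mol (the acetoxy member); with its sign, as the acetoxy member's barrier less the (trimethylsilyl)methyl member's, the gap reads -3.1 kcal/mol and then -3.3 kcal/mol: a move of 0.2 kcal/mol.

For the 368 pairs counted in this class, which 264 reactions make up, by size, the median move is 1.8 kcal/mol for a barrier and 0.3 kcal/mol for a gap, and eight gaps of ten move by 0.6 kcal/mol or less; 296 of the pairs have a gap that is called at B3LYP-D3(BJ)/def2-SVP: at B3LYP-D3(BJ)/def2-TZVP the order is kept in 291 of these, turned round in none and too close to call in 5; this pair is one of those counted.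

With a further pair of the class in view, the gap at B3LYP-D3(BJ)/def2-TZVP is usually found within 0.6 kcal/mol of the gap at B3LYP-D3(BJ)/def2-SVP; against a gap's 0.3 kcal/mol, a barrier's own median move is 1.8 kcal/mol: twice as much or more; none of these numbers says how accurate either level is.

Here the gap moves by 0.2 kcal/mol and so lies within the 0.6 kcal/mol that eight of ten keep; the acetoxy member has the lower barrier at B3LYP-D3(BJ)/def2-SVP and at B3LYP-D3(BJ)/def2-TZVP alike: the order holds.

How often such an estimate holds was counted on some computed cases of the class; for further cases it may hold less often.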